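`C[N+:4]([CH-:6][C:9](Cl)=[CH2:7])=[CH2:1]>>C[N:4]1[CH:6]=[C:9](Cl)[CH2:7][CH2:1]1`

`C[Si](C)(C)[C:9](=[CH2:7])[CH-:6][N+:4](C)=[CH2:1]>>C[Si](C)(C)[C:9]1=[CH:6][N:4](C)[CH2:1][CH2:7]1`

Read from left to right, both reactions drawn here are of one class: each is a 1,5-electrocyclisation of a C-vinyl azomethine ylide.

The chloro member and the trimethylsilyl member share one open chain of five atoms, running C1, N4, C6, C9, C7. N4 carries a methyl group and a formal positive charge, and it is double-bonded to the methylene end C1. C6 is a CH carbon with a formal negative charge, joined by single bonds to N4 and to C9. C9 is double-bonded to the other methylene end, C7. In each reaction the two chain ends join: C1-C7 forms, and no bond breaks. N4-C1 drops to a single bond, C9-C7 drops to a single bond, and C6-C9 rises to a double bond. Both formal charges disappear. The one change between the members is the group on C9: a chlorine atom in the chloro member, and a trimethylsilyl group, attached through silicon, in the trimethylsilyl member. C9 is neither end of the new bond, but it stands directly next to C7, which is one end. Each product is a five-membered ring of N4, C6, C9, C7 and C1, with the methyl group still on N4 and the changed group still on C9.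

The zero of both barriers is the reactant at its lowest located minimum; the geometries come from the gas phase for both media; all barriers here are electronic energies from one level, B3LYP-D3(BJ)/def2-SVP; no lower barrier is named where the two lie within 1.0 kcal/mol.

In the gas phase the calculation gives 10.6 kcal/mol for the chloro member and 8.2 kcal/mol for the trimethylsilyl member: the trimethylsilyl member has the lower barrier, by 2.4 kcal/mol.

The chloro member comes to a barrier of 11.0 kcal/mol in a conductor-like polarizable continuum model of acetonitrile, the trimethylsilyl member to one of 8.8 kcal/mol; the gap is 2.2 kcal/mol, and the lower barrier is the trimethylsilyl member's.

The barriers move by +0.4 kcal/mol for the chloro member and by +0.6 kcal/mol for the trimethylsilyl member between the gas phase and the conductor-like model of acetonitrile; with its sign, as the trimethylsilyl member's barrier less the chloro member's, the gap reads -2.4 kcal/mol and then -2.2 kcal/mol: a move of 0.2 kcal/mol.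

Among 141 counted pairs that 99 reactions of the class form, the same change of medium moves a barrier by 0.3 kcal/mol in the median and a pair's gap by 0.3 kcal/mol, sizes without sign; eight of ten gaps move by 0.9 kcal/mol or less; of the 72 pairs whose gap is called in the gas phase, the order in the conductor-like model of acetonitrile is the same in 54, the reverse in none and too close to call in 18; this pair is one of those counted.

With a further pair of the class in view, what the gap is in the gas phase serves as the estimate in the conductor-like model of acetonitrile, and eight of ten stay within 0.9 kcal/mol of that; a barrier's own median move, 0.3 kcal/mol, does not exceed a gap's 0.3 kcal/mol; none of these numbers says how accurate the continuum model is.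

For this pair the gap's move is 0.2 kcal/mol: within the 0.9 kcal/mol that covers eight cases of ten; the pair's order holds: the trimethylsilyl member has the lower barrier in the gas phase and in the conductor-like model of acetonitrile.

How often such an estimate holds was counted on some computed cases of the class; for further cases it may hold less often.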